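Looking at `CCc1cccc([C:8]#[N+:7][S-:4])c1.CO[CH:9]=[CH2:6]>>CCc1cccc([C:8]2=[N:7][S:4][C@@H:9](OC)[CH2:6]2)c1`, which bonds change, and how high is the barrier?

Start with the bonds. C8-C6 and S4-C9 are the two that have to form, and neither exists on the left of the arrow. No bond breaks outright in this step. C8-N7 is drawn triple in the reactant and double in the product, and C6-C9 drops to a single bond.

Now read the left-hand partner, `CCc1cccc([C:8]#[N+:7][S-:4])c1`. Its aryl ring carries an ethyl group and, meta to that group, a chain of three atoms. C8 is bonded to the ring, N7 bears a formal positive charge, and S4 bears a formal negative charge, so this partner is a nitrile sulfide whose two ends are C8 and S4.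

The right-hand partner, `[CH2:6]=[CH:9]OC`, is methyl vinyl ether. C9 bears the methoxy group and one hydrogen, and C6 is the methylene end of the double bond.

Now join the ends. C8 links to C6, and S4 links to C9. The product, `CCc1cccc([C:8]2=[N:7][S:4][C@@H:9](OC)[CH2:6]2)c1`, has a five-membered ring. Walk round it: C8, N7, S4, C9, C6, and back to C8. N7 and S4 stay bonded to each other, and the formal charges on them are gone as drawn. The sulfur now sits on the carbon that bears the methoxy group, and the carbon that bears the aryl ring sits on the methylene carbon. C9 carries four different groups and is drawn with one configuration. The ethyl group and the aryl ring stand unchanged from left to right, and the methoxy group stays on C9. All of this is one step, with one saddle point between the two partners and the ring.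

Energies are electronic, at B3LYP-D3(BJ)/def2-SVP; the barrier is counted from the complex of the two partners; each number in a solvent rests on single points at the gas-phase geometries and is set against the gas phase; 0.5 kcal/mol or less counts as about the same. The calculation gives this ring closure a barrier of 12.2 kcal/mol in the gas phase. For acetonitrile, the conductor-like model lowers the barrier by 0.8 kcal/mol; SMD lowers it by 0.9 kcal/mol. For toluene, the conductor-like model lowers the barrier by 0.4 kcal/mol; SMD lowers it by 0.4 kcal/mol: both count as about the same as in the gas phase. Between the two solvents in the conductor-like model the barrier differs by 0.4 kcal/mol, which counts as about the same. By charge is meant the IAO charge. The labelled atoms are C8, N7 and S4 of the nitrile sulfide and C9 and C6 of the vinyl group; at them C8-C6 and S4-C9 form, C8-N7 goes from triple to double as drawn, and C6-C9 drops to a single bond. The labelled atoms bear about as much charge, whatever its sign, at the transition state as at the reactant end of the path. In every 100 steps computed alike whose labelled atoms bear about as much charge, signs aside, at the transition state, acetonitrile in the conductor-like model lowers the barrier in 46, raises it in 18 and leaves it about the same in 36: this step belongs to the 46 with the lower barrier; in SMD acetonitrile lowers this step's barrier.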